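Read the groups at the reacting carbons straight off the drawing: `F[C:4]([CH:3]=[CH2:6])=[CH2:5].CC(=O)/[CH:8]=[CH:7]/Cl>>CC(=O)[C@H:8]1[CH2:5][C:4](F)=[CH:3][CH2:6][C@@H:7]1Cl`. The step drawn here, read from left to right, is a Diels-Alder reaction.

The diene is a chain of four carbons, C5, C4, C3 and C6, with double bonds at C4-C5 and C3-C6. Fluorine sits on the inner carbon C4, right next to the methylene end C5. The other inner carbon, C3, bears a hydrogen and stands next to the methylene end C6. The partner is an alkene, C7-C8: C8 bears an acetyl group and C7 a chlorine, and the two stand trans across the double bond. C6-C7 forms, and C5-C8 forms. C4-C5, C3-C6 and C7-C8 each drop to a single bond, and C3-C4 rises to a double bond. The product is a six-membered ring with fluorine on the alkene carbon C4, and with C7 and C8 as neighbouring saturated ring carbons. At the saddle point the reacting atoms form a ring of six atoms; the arrangement is endo, with acetyl as the reference group, and s-cis.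

The two barriers told here count from the separated molecules; in this class two molecules meet at the saddle point; all at B3LYP-D3(BJ)/def2-SVP in the gas phase, the geometries and harmonic frequencies too. The energy that vibrations keep at absolute zero, the zero-point energy, differs between starting point and saddle point: that difference is added to the electronic barrier. This step's barrier goes from 11.6 kcal/mol in electronic energy to 13.2 kcal/mol with zero-point energy: by +1.6 kcal/mol. +1.7 kcal/mol is the median correction over 3,922 of the class's steps, and +1.3 kcal/mol to +2.1 kcal/mol holds four in five of them; the step told here lies inside that range. With only the electronic barrier of a further step in hand: add 1.7 kcal/mol, keep 0.4 kcal/mol as margin; at least four of five counted steps lay inside. This step's own sum, 13.3 kcal/mol, misses the computed 13.2 kcal/mol by 0.1 kcal/mol: inside the margin.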